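Let's begin at the reactant end of the path, with every bond as drawn. Here is the whole step, with labels on the atoms that react: `CC(=O)O[C@@H]1C(C)(C)[C@@H:4]2[CH:7]=[N:6][C@H:9]1[N:2]=[N:1]2>>CC(=O)O[C@@H]1C(C)(C)[CH:4]=[CH:7][N:6]=[CH:9]1.[N:1]#[N:2]`. As drawn, from left to right, this step is a retro-Diels-Alder loss of dinitrogen from the bicyclic adduct of an azine and an alkene.

Look at the left side with me. Two bridgeheads, C4 and C9, are joined by three bridges of two atoms each. One bridge is N1 and N2, with a double bond between them, N1 on C4 and N2 on C9. A second bridge is C7 and N6, also joined by a double bond, with C7 on C4 and N6 on C9. The third is a pair of carbons: the one with two methyl groups is bonded to C4, and the one with the ester group is bonded to C9.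

Now compare the right side. C4-N1 and N2-C9 break, two bonds in all. N1 and N2 leave as a small molecule of their own, and you see N1-N2 drawn as a triple bond there. What stays behind is a six-membered ring. In that ring C4-C7 rises to a double bond, N6-C7 drops to a single bond and C9-N6 rises to a double bond.

You need two conventions for the walk along the path. The setting, unless another is named: electronic energy, B3LYP-D3(BJ)/def2-SVP, the gas phase; a barrier is measured from the minimum at the reactant end of the path. The bond orders are of Wiberg's kind, in the IAO basis.

Take the two bonds that must break, C4-N1 and N2-C9: at 3% of the stretch of the path in which the bonds change the electronic energy at B3LYP-D3(BJ)/def2-SVP in the gas phase is 2.3 kcal/mol above the minimum at the reactant end of the path, with C4-N1 at 1.60 Å (bond order 0.86), N2-C9 at 1.58 Å (0.86).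

How high is the barrier for this step? The climb comes out as a barrier of 8.5 kcal/mol in electronic energy above the minimum at the reactant end of the path at B3LYP-D3(BJ)/def2-SVP in the gas phase. Beside it stands a barrier of 12.1 kcal/mol in electronic energy above the minimum at the reactant end of the path at ωB97M-V/def2-TZVP//B3LYP-D3(BJ)/def2-SVP in the gas phase.

Where does the transition state lie? 27% of the stretch of the path in which the bonds change lies before the transition state. And how far have the bond changes come there? Judged by how far the bond changes have come at the transition state, 41% on average (under 40% early, over 60% late), the transition state is central; the per cent of the stretch says where it lies on the way, which is another measure.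

Now, you should be asking about the two breaking bonds. Do C4-N1 and N2-C9 change together, or one after the other? Along the path C4-N1 and N2-C9 change together. Along the path the bonds change in one stage. Does either of them stand ahead at the transition state? C4-N1 and N2-C9 are about equally far along at the transition state.

Look once more at N1 and N2 and the carbons they are leaving: at 97% of the stretch of the path in which the bonds change the electronic energy at B3LYP-D3(BJ)/def2-SVP in the gas phase is 17.8 kcal/mol below the minimum at the reactant end of the path, with C4-N1 at 2.56 Å (bond order 0.05), N2-C9 at 2.50 Å (0.05). From the point at 97% of that stretch the energy has 15.8 kcal/mol yet to fall to the minimum at the product end of the path. For the step as a whole the calculation gives a reaction energy of -33.6 kcal/mol in electronic energy between the minima at the two ends of the path at B3LYP-D3(BJ)/def2-SVP in the gas phase.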